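Student: In this fragmentation, how do the hydrogen shift and the carbon-carbon cleavage share the path, and how high is the climb?

Start with what the drawing of `[H]/N=N/[C:2](=[N:8]\[H])[CH:3](C)[C:6](=O)[NH2:4]` tells you. C3 is the central carbon: it carries a methyl group, it is joined to C2 on one side and to the amide carbonyl carbon C6 on the other. C2 bears two nitrogen groups, an azo group and the imine nitrogen N8. C6 bears its oxygen and the amide nitrogen N4, and H4 is one of the hydrogens on N4. Count around: N8, C2, C3, C6, N4, H4. That is a ring of six reacting atoms. Within it N8-H4 forms, N4-H4 breaks and C3-C6 breaks. C3-C2 rises to a double bond, C2-N8 drops to a single bond, and C6-N4 rises to a double bond. The two products are `[H]/N=N/C(N)=C/C`, an amino-substituted alkene that keeps the azo group, and `N=C=O`.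

What would someone say who had only these drawings? A forecaster reasoned that N8 offers a lone pair and that the amide hydrogen is mildly acidic, so the hydrogen transfer should come first. It expected N8-H4 to change ahead of C3-C6, with the heavy-atom bond breaking in response. The forecaster pictured no intermediate, so the path should run in one stage. The forecaster judged that the cleavage is costly and trails, so the transition state should be central. The barrier was expected to be kept up by the cost of cutting a carbon-carbon single bond and by the weak basicity of N8.

Now walk the path. Two conventions are needed beforehand. For the bonds, the charges are IAO charges and the bond orders are of Wiberg's kind, in the IAO basis. For the energies, barriers are counted from the minimum at the reactant end of the path; unless something else is named they are given in electronic energy, in the gas phase, at B3LYP-D3(BJ)/def2-SVP.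

The place to stop on the way is the top, where the question is how H4 stands between its two nitrogens and how long the carbon-carbon bond has become: at 47% of the stretch of the path in which the bonds change the electronic energy at B3LYP-D3(BJ)/def2-SVP in the gas phase is 33.3 kcal/mol above the minimum at the reactant end of the path, with N8-H4 at 1.06 Å (bond order 0.74), N4-H4 at 1.77 Å (0.15), C3-C6 at 1.86 Å (0.52). That top is the barrier itself, and the calculation gives a barrier in electronic energy above the minimum at the reactant end of the path at B3LYP-D3(BJ)/def2-SVP in the gas phase that comes to 33.3 kcal/mol. A single-point energy on the same geometry gives a barrier in electronic energy above the minimum at the reactant end of the path at ωB97M-V/def2-TZVP//B3LYP-D3(BJ)/def2-SVP in the gas phase that comes to 39.4 kcal/mol. On the height: the blind forecast of 36.0 kcal/mol for the barrier in electronic energy above the minimum at the reactant end of the path at B3LYP-D3(BJ)/def2-SVP in the gas phase was 2.7 kcal/mol too high.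

Where on the way from reactant to products does this top sit, if you go by the bonds? On the position: the blind forecast that the transition state would be central does not hold: judged by how far the bond changes have come, the transition state is late.

Next, look beyond the top, on the product side, and keep your eye on the distance between C3 and C6 while checking whether H4 still has anything to do: at 74% of the stretch of the path in which the bonds change the electronic energy at B3LYP-D3(BJ)/def2-SVP in the gas phase is 30.0 kcal/mol above the minimum at the reactant end of the path, with N8-H4 at 1.03 Å (bond order 0.82), N4-H4 at 1.92 Å (0.08), C3-C6 at 2.15 Å (0.25).

That leaves the sequence. The two bonds to H4 are the natural pair to ask about, and the calculation says that along the path N4-H4 and N8-H4 change together. Then set the hydrogen transfer against the carbon-carbon cleavage. On that sequence: the blind forecast that N8-H4 would change before C3-C6 along the path holds: along the path C3-C6 lags behind N8-H4.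

Finally, does the offset between the two events split the path into separate parts? On the shape of the path: the forecast that the path would run in one stage holds: the path has a single stage.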